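Student: How high is the barrier for moving the methylamino group of `CNC(=O)/C=C/O` from one end of the three-carbon chain to the other, and what does the saddle point look like?

Tutor: The forecaster thought first of a shift of nitrogen across a three-carbon unit, seeing only the two structures. Let me set those structures down and then go through that reasoning with you.

The labelled reaction is `C[NH:4][C:1](=[O:7])/[CH:3]=[CH:2]/O>>C[NH:4][CH:2](O)[CH:3]=[C:1]=[O:7]`. In the reactant N4 is bonded to the carbonyl carbon C1, C1 is bonded to C3, and C3 carries a double bond to C2, the carbon that bears the hydroxyl group. In the product `C[NH:4][CH:2](O)[CH:3]=[C:1]=[O:7]` nitrogen sits on C2. The bond C2-N4 forms and the bond N4-C1 breaks. As drawn, C2-C3 drops to a single bond and C3-C1 rises to a double bond, so C3, C1 and O7 end up joined by two double bonds in a row. At the saddle point N4, C1, C3 and C2 make up a ring of four atoms, while O7 stays outside that ring.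

Now the reasoning from the structures alone. The forecaster pictured nitrogen bridging the two ends of the carbon chain in that small ring, with poor overlap. It reasoned that the hydroxyl group on C2 would give nitrogen no help in attaching there. It thought that the nitrogen would have to give up its conjugation with the carbonyl group as its old bond stretched. The forecaster judged the product to be high in energy, so the step should cost energy overall. A costly step through such a ring should, it argued, have a very high barrier. The forecaster inferred that the saddle point would lie close to the product. The new bond was expected to be already fairly short, and the old bond was expected to be stretched a good way. The forecaster assumed that the old bond would stay the shorter of the two, since it thought a strong amide bond would resist cleavage until the new bond was established.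

That is all one can do without a computer, so let us turn to the geometry. For the new bond, the optimised saddle point has a C2-N4 distance of 1.97 Å at the transition state, set against a C2-N4 distance of 1.44 Å at the product end of the path. The blind forecast of 1.95 Å for C2-N4 at the transition state is 0.02 Å shorter than the calculated value and counts as a hit.

The old bond comes next. It starts from an N4-C1 distance of 1.38 Å at the reactant end of the path, and the saddle point shows an N4-C1 distance of 1.54 Å at the transition state. On this length, the forecast of 1.85 Å for N4-C1 is 0.31 Å longer than the calculated value.

The structure is a true saddle point with a single imaginary frequency of 427i cm-1. Within that mode, C2-N4 makes up 94% of the stretching of the two forming and breaking bonds in the imaginary mode.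

You asked about the height. A word on conventions before any energy: energies are given in electronic energy at ωB97M-V/def2-TZVP//B3LYP-D3(BJ)/def2-SVP in the gas phase, unless something else is named, and a barrier is counted from the minimum at the reactant end of the path. The calculation finds a reaction energy of 17.5 kcal/mol in electronic energy between the minima at the two ends of the path at ωB97M-V/def2-TZVP//B3LYP-D3(BJ)/def2-SVP in the gas phase. The climb itself is a barrier in electronic energy above the minimum at the reactant end of the path at ωB97M-V/def2-TZVP//B3LYP-D3(BJ)/def2-SVP in the gas phase that comes to 43.6 kcal/mol. As for the height, the blind forecast of 48.0 kcal/mol for the barrier in electronic energy above the minimum at the reactant end of the path at ωB97M-V/def2-TZVP//B3LYP-D3(BJ)/def2-SVP in the gas phase lies 4.4 kcal/mol over the calculated value.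

What remains is where on the path the saddle point lies, and for that we need bond orders. Here the bond orders are of Wiberg's kind, in the IAO basis and the charges are IAO charges, at B3LYP-D3(BJ)/def2-SVP. Nitrogen's two bonds in the ring carry a C2-N4 bond order of 0.47 at the transition state and an N4-C1 bond order of 0.82. The carbon chain has a C2-C3 bond order of 1.22 and a C3-C1 bond order of 1.34, and outside the ring there is a C1-O7 bond order of 1.69. Counted as progress, C2-N4 has made 45% of its change in bond order, and N4-C1 has made 30% of its change in bond order. Also, on average the two forming and breaking bonds stand at 38% of their change in bond order. Along the path the bonds change in one stage. On the placement of the saddle point, the blind forecast that the transition state would be late does not hold: this is an early transition state.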